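Which end of the triple bond takes the sulfur when `Fc1ccccc1[C:3]#[CH:7]` meets `C[S:8][OH:6]`?

Start with the labels. C3 is the alkyne carbon that carries the benzene ring, and the ring has fluorine on the ring carbon next to the point of attachment. C7 is the end carbon and still holds its own hydrogen. S8 carries a methyl group and O6, and O6 carries H6. Each path makes two new bonds and breaks one. In both, H6 has to leave O6, and O6 stays on sulfur. The two alkyne carbons then share out what arrives: one takes sulfur, the other takes H6.

One way of sharing is drawn as `Fc1ccccc1[C:3]#[CH:7].C[S:8][OH:6]>>C[S@:8]([C:3](c1ccccc1F)=[CH2:7])=[O:6]`. Here C3-S8 forms, C7-H6 forms and O6-H6 breaks, and the product is `[CH2:7]=[C:3](c1ccccc1F)[S@@:8](C)=[O:6]`. C3 now carries both the ring and sulfur, and C7 is a methylene end with two hydrogens, one of them the former H6. This is the sulfur at more substituted carbon path. The other way is drawn as `Fc1ccccc1[C:3]#[CH:7].C[S:8][OH:6]>>C[S@:8](/[CH:7]=[CH:3]/c1ccccc1F)=[O:6]`. Here C7-S8 forms, C3-H6 forms and O6-H6 breaks, and the product is `C[S@@:8](=[O:6])/[CH:7]=[CH:3]/c1ccccc1F`. Its drawing puts sulfur and the ring on opposite sides of the double bond. This is the sulfur at less substituted carbon path. In both products the triple bond between C3 and C7 drops to a double bond, and the single bond between O6 and S8 rises to a double bond.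

That leaves three questions for anyone planning this addition. How far has each changing bond come at its transition state? How high is each barrier above the starting pair? And what differs between the two transition states, atom by atom?

Charges come into this further on, and the charges are IAO charges and the bond orders are of Wiberg's kind, in the IAO basis, at B3LYP-D3(BJ)/def2-SVP.

Take the path that puts sulfur on C3 to its transition state. The optimised structure has 1.41 Å for C7-H6 and 2.45 Å for C3-S8 and 1.18 Å for O6-H6 at the transition state of the sulfur at more substituted carbon path. Of the three bonds, O6-H6 and C7-H6 are about equally far along at the transition state of the sulfur at more substituted carbon path, and O6-H6 and C3-S8 are about equally far along at the transition state of the sulfur at more substituted carbon path. For its place along the path, the transition state of the sulfur at more substituted carbon path is central.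

On the other path the two carbons swap jobs: C7 takes sulfur and C3 takes H6. Its optimised structure has 1.52 Å for C3-H6 and 2.30 Å for C7-S8 and 1.12 Å for O6-H6 at the transition state of the sulfur at less substituted carbon path. Comparing the new bonds, at the transition state of the sulfur at less substituted carbon path, C3-H6 is less advanced than C7-S8, and at the transition state of the sulfur at less substituted carbon path, O6-H6 and C3-H6 are about equally far along. For its place along the path, the transition state of the sulfur at less substituted carbon path is early.

Now for the energies. Unless the sentence names something else, read every energy as electronic energy at ωB97M-V/def2-TZVP on geometries from B3LYP-D3(BJ)/def2-SVP in the gas phase and every barrier as measured from the separated molecules. The two paths start from the same two molecules. Setting the two barriers next to each other, from the sulfur at less substituted carbon path to the sulfur at more substituted carbon path the barrier in electronic energy above the separated molecules at ωB97M-V/def2-TZVP//B3LYP-D3(BJ)/def2-SVP in the gas phase goes down by 1.3 kcal/mol, from 14.2 kcal/mol to 12.9 kcal/mol. In the calculation, the sulfur at more substituted carbon path is favoured over the sulfur at less substituted carbon path, of the paths computed. A second pair of barriers belongs beside that gap: the barrier in electronic energy above the separated molecules at B3LYP-D3(BJ)/def2-SVP in the gas phase on the sulfur at more substituted carbon path, 5.8 kcal/mol, is lower than that on the sulfur at less substituted carbon path, 8.8 kcal/mol. As for the two products, the reaction energy in electronic energy between the separate, relaxed molecules of the two sides at ωB97M-V/def2-TZVP//B3LYP-D3(BJ)/def2-SVP in the gas phase on the sulfur at more substituted carbon path, -31.1 kcal/mol, is higher than that on the sulfur at less substituted carbon path, -32.4 kcal/mol.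

What tells the two transition states apart? Begin with the one bond that both paths break. O6-H6 at the transition state of the sulfur at more substituted carbon path, 1.18 Å, is longer than that bond at the transition state of the sulfur at less substituted carbon path, 1.12 Å. Around the oxygen and the moving hydrogen, the two paths are about the same in the charge on O6 and the charge on H6, all at the transition state. The alkyne carbons are the next place to look. One transition state has a charge of -0.02 e on C3 at the transition state of the sulfur at more substituted carbon path and a charge of -0.33 e on C7. The other has a charge of -0.22 e on C7 at the transition state of the sulfur at less substituted carbon path and a charge of -0.19 e on C3. That leaves the sulfur atom that both paths deliver. The charge on S8 at the transition state of the sulfur at less substituted carbon path, 0.65 e, is more positive than that at the transition state of the sulfur at more substituted carbon path, 0.60 e. Does the barrier go along with the charge on S8 in this pair?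

In this pair the lower barrier in electronic energy above the separated molecules at ωB97M-V/def2-TZVP//B3LYP-D3(BJ)/def2-SVP in the gas phase goes with the less positive charge on S8 at the transition state.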